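`C[N+:6](=[CH2:5])[C-:9](C#N)[C:3](C1CCCC1)=[O:8]>>C[N:6]1[CH2:5][O:8][C:3](C2CCCC2)=[C:9]1C#N`

`C[N+:6](=[CH2:5])[C-:9](C#N)[CH:3]=[O:8]>>C[N:6]1[CH2:5][O:8][CH:3]=[C:9]1C#N`

The pair shown is made of two reactions of a single class: each time, from left to right as drawn, a ring closure of an acyl azomethine ylide to a 4-oxazoline.

Same in both reactions: the five reacting atoms N6, C5, C9, C3 and O8, and every bond change between them, all written down once here for the cyclopentyl member and the hydrogen member alike. Left-hand side of each: an open-chain ylide. N6 carries the formal positive charge and a double bond to the methylene carbon C5. C9 carries the formal negative charge and is bonded to N6 and to C3. C3 is a carbonyl carbon, double-bonded to O8. Right-hand side of each: a neutral five-membered ring. Going round that ring, the atoms are N6, C5, O8, C3 and C9, then back to N6. New on the right is the C5-O8 bond, which closes the ring. C9-C3 rises to a double bond. N6-C5 drops to a single bond. C3-O8 drops to a single bond. Both formal charges are gone. The one group changed is the substituent on C3: a cyclopentyl group in the cyclopentyl member, a hydrogen atom in the hydrogen member. On each side of each reaction, this group stands directly on C3, an atom whose bonds change.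

Both reaction energies are defined alike: the difference between the reactant and the product, each at its lowest located minimum, with the left-hand side subtracted; the four numbers rest on the structures optimised at B3LYP-D3(BJ)/def2-SVP, on which the harmonic frequencies are computed at the same level; two reaction energies within 1.0 kcal/mol of each other are too close to call; otherwise the more negative one is named as the lower; the reaction energies compared come from the single level B3LYP-D3(BJ)/def2-SVP, for the gas phase; zero-point correction means adding, for each molecule, the energy that its harmonic vibrations keep at absolute zero.

In electronic energy the cyclopentyl member shows a reaction energy of -2.3 kcal/mol, the hydrogen member one of -0.3 kcal/mol: the cyclopentyl member is lower in reaction energy by 2.0 kcal/mol.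

The reaction energies in the zero-point-corrected energy are -1.5 kcal/mol (the cyclopentyl member) and 0.8 kcal/mol (the hydrogen member), so that the cyclopentyl member lies 2.3 kcal/mol lower.

The difference, the hydrogen member's reaction energy less the cyclopentyl member's, is itself a reaction energy: that of a formal exchange, the hydrogen member's reaction run forwards and the cyclopentyl member's run backwards.

From electronic energy to the zero-point-corrected energy, +0.8 kcal/mol is the shift of the cyclopentyl member's reaction energy and +1.1 kcal/mol that of the hydrogen member's; the difference was +2.0 kcal/mol and becomes +2.3 kcal/mol: a change of 0.3 kcal/mol.

The count for this class covers 30 pairs built from 33 reactions: the median sizes are 1.1 kcal/mol for the shift of a reaction energy and 0.1 kcal/mol for the change of a difference; in eight pairs out of ten the change stays at 0.2 kcal/mol or less; for the 23 pairs that can be ranked in electronic energy, the ranking in the zero-point-corrected energy is the same in 23, reversed in none and too close to call in none; this pair was itself counted for the class.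

If a pair is a new one of this class, take the difference in the zero-point-corrected energy to be its value in electronic energy: within 0.2 kcal/mol of that value eight times out of ten; of the 23 ranked pairs the ranking survives in 23; single reaction energies are shifted at least twice as much, 1.1 kcal/mol against 0.1 kcal/mol in the median; the accuracy of the harmonic treatment is not what these counts test.

This pair: a change of 0.3 kcal/mol in the difference, outside the 0.2 kcal/mol that covers eight pairs in ten; in electronic energy as in the zero-point-corrected energy, the lower reaction energy belongs to the cyclopentyl member.

How often such an estimate holds was counted on some computed cases of the class; for further cases it may hold less often.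

With the geometries unchanged, a better level, ωB97M-V/def2-TZVP, gives electronic reaction energies of -7.9 kcal/mol for the cyclopentyl member and -7.3 kcal/mol for the hydrogen member. By those values the two reaction energies are too close to rank. With zero-point energy, by the same corrections as above, they become -7.1 kcal/mol for the cyclopentyl member and -6.2 kcal/mol for the hydrogen member, so there the two reaction energies are too close to rank. With zero-point energy the step for the hydrogen member is therefore downhill, not uphill.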